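`Fc1cc(F)cc([C+]([CH:5]=[CH2:4])[CH:7]=[CH2:1])c1>>Fc1cc(F)cc(C2=[CH:7][CH2:1][CH2:4][CH+:5]2)c1`

`c1cc([C+]([CH:5]=[CH2:4])[CH:7]=[CH2:1])co1>>c1cc(C2=[CH:7][CH2:1][CH2:4][CH+:5]2)co1`

The pair shown is made of two reactions of a single class: each time, from left to right as drawn, a 4 pi electrocyclic ring closure of a pentadienyl cation.

The single change between the two structures is one group: the 3,5-difluorophenyl member carries a 3,5-difluorophenyl ring where the 3-furyl member carries a 3-furyl ring. On the left-hand side of each reaction stands an open-chain cation. One unlabelled carbon bears the formal positive charge, the changed group and two vinyl arms, the first made of C5 and C4, the second of C7 and C1, with C4 and C1 as the methylene ends. On the right-hand side stands a five-membered carbon ring with one ring double bond and a formal positive charge on a ring atom. The bond that the right-hand side has and the left-hand side lacks is C4-C1, which forms between the two methylene ends and closes the ring. C4-C5 drops to a single bond, and C7-C1 drops to a single bond. A double bond now joins C7 to the unlabelled carbon, and the formal positive charge stands on C5. The changed group is bonded to the unlabelled carbon on both sides: this atom links C5 and C7 on the left-hand side and is the ring atom between them on the right-hand side. The group therefore stands on an atom whose bond to C7 changes, next to C5 and C7, and C4 and C1 lie further off.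

For both members the reaction energy is taken between the reactant and the product, each at its lowest located minimum, right-hand side less left-hand side; a difference of 1.0 kcal/mol or less is too close to call; above that, the lower reaction energy is the more negative or less positive one; only the medium changes; the reaction energies stay electronic and at B3LYP-D3(BJ)/def2-SVP; in the solvent model no structure is relaxed again: reactants and products stand as optimised in the gas phase.

For the reaction energy in the gas phase the calculation returns -12.2 kcal/mol for the 3,5-difluorophenyl member and -7.4 kcal/mol for the 3-furyl member; the 3,5-difluorophenyl member's reaction energy is the lower of the two, by 4.8 kcal/mol.

In a conductor-like polarizable continuum model of acetonitrile the reaction energy of the 3,5-difluorophenyl member is -18.6 kcal/mol and that of the 3-furyl member -12.7 kcal/mol; the difference comes to 5.9 kcal/mol, and the lower value belongs to the 3,5-difluorophenyl member.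

The difference, the 3-furyl member's reaction energy less the 3,5-difluorophenyl member's, is what a formal exchange would cost or give: the 3-furyl member's reaction forwards together with the 3,5-difluorophenyl member's backwards.

From the gas phase to the conductor-like model of acetonitrile, -6.4 kcal/mol is the shift of the 3,5-difluorophenyl member's reaction energy and -5.3 kcal/mol that of the 3-furyl member's; the difference reads +4.8 kcal/mol in the gas phase and +5.9 kcal/mol in the conductor-like model of acetonitrile and so changes by 1.1 kcal/mol.

Within the class (46 counted pairs from 33 reactions), a reaction energy shifts by 4.7 kcal/mol in the median, a difference by 2.0 kcal/mol (sizes only); eight in ten differences change by 3.7 kcal/mol at most; for the 44 pairs that can be ranked in the gas phase, the ranking in the conductor-like model of acetonitrile is the same in 42, reversed in none and too close to call in 2; the pairs counted for the class include this pair.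

In the case of one more pair from this class, the difference in the gas phase serves as the estimate in the conductor-like model of acetonitrile, to within 3.7 kcal/mol eight times out of ten; the lower member stays the lower in 42 of 44 pairs that can be ranked; single reaction energies are shifted at least twice as much, 4.7 kcal/mol against 2.0 kcal/mol in the median; the 3.7 kcal/mol reflects how the differences scatter, not how accurate the continuum model is.

The rule, applied to this pair, misses by 1.1 kcal/mol, within the 3.7 kcal/mol allowed; the 3,5-difluorophenyl member stays the lower member, in the gas phase and in the conductor-like model of acetonitrile.

How often such an estimate holds was counted on some computed cases of the class; for further cases it may hold less often.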